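`CCC[C:8]#[N+:9][S-:3].c1csc([CH:5]=[CH2:7])c1>>CCC[C:8]1=[N:9][S:3][CH2:7][C@@H:5]1c1cccs1`

`CCC[C:8]#[N+:9][S-:3].CS[CH:5]=[CH2:7]>>CCC[C:8]1=[N:9][S:3][CH2:7][C@@H:5]1SC`

As drawn, from left to right, either reaction is a 1,3-dipolar cycloaddition of a nitrile sulfide to an alkene.

One group separates the 2-thienyl member from the methylthio member: the group on C5 of the alkene. In the 2-thienyl member, C5 carries a thiophene ring, joined through the ring carbon next to the ring sulfur. In the methylthio member, C5 carries a sulfur atom that bears a methyl group. Everything else is shared. The nitrile sulfide has a propyl group on C8, a triple bond from C8 to N9, and a bond from N9 to S3, with a formal plus charge on N9 and a formal minus charge on S3. The alkene has a double bond from C5 to C7, and C7 is a bare methylene end. Two bonds form: C8-C5 and S3-C7. No bond breaks outright. C8-N9 is drawn double in the product, and C5-C7 drops to a single bond. The varied group therefore sits directly on an atom that takes a new bond. Each product is a five-membered ring holding one nitrogen and one sulfur, with no formal charges. Going round it, the atoms run C8, N9, S3, C7, C5, and C5 is drawn as a stereocentre.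

A barrier means, for both members, the height above the separated molecules; a gap is called only where it is larger than 1.0 kcal/mol; electronic energy and the gas phase hold for every barrier here; one set of geometries, from B3LYP-D3(BJ)/def2-SVP, serves both levels.

At M06-2X/def2-TZVP the calculation gives 7.7 kcal/mol for the 2-thienyl member and 12.5 kcal/mol for the methylthio member: the 2-thienyl member has the lower one, by 4.8 kcal/mol.

The 2-thienyl member comes to a barrier of 6.0 kcal/mol at ωB97M-V/def2-TZVP, the methylthio member to one of 10.9 kcal/mol; the gap is 4.9 kcal/mol, and the lower barrier is the 2-thienyl member's.

With the change of level the 2-thienyl member's barrier moves by -1.7 kcal/mol and the methylthio member's by -1.6 kcal/mol; taken as the methylthio member's barrier less the 2-thienyl member's, the gap is +4.8 kcal/mol at M06-2X/def2-TZVP and +4.9 kcal/mol at ωB97M-V/def2-TZVP, a move of 0.1 kcal/mol.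

Across 1,039 counted pairs of 586 reactions in this class, the sizes of the moves have these medians: 1.3 kcal/mol for a barrier, 0.3 kcal/mol for a gap; for eight of ten gaps the move is 0.5 kcal/mol or less; 696 of the pairs have a gap that is called at M06-2X/def2-TZVP: at ωB97M-V/def2-TZVP the order is kept in 641 of these, turned round in none and too close to call in 55; this pair is one of those counted.

As for a further pair of this class, the gap at ωB97M-V/def2-TZVP is usually found within 0.5 kcal/mol of the gap at M06-2X/def2-TZVP; a barrier by itself moves by 1.3 kcal/mol in the median, at least twice as far as a gap (0.3 kcal/mol); these numbers leave aside how near either level comes to the truth.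

Here the gap moves by 0.1 kcal/mol and so lies within the 0.5 kcal/mol that eight of ten keep; the 2-thienyl member has the lower barrier at M06-2X/def2-TZVP and at ωB97M-V/def2-TZVP alike: the order holds.

How often such an estimate holds was counted on some computed cases of the class; for further cases it may hold less often.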